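`C/[N:5]=[CH:4]/[CH:1]=[C:7](/[N+](=O)[O-])[CH3:3]>>C[NH:5]/[CH:4]=[CH:1]\[C:7]([N+](=O)[O-])=[CH2:3]`

`C/[N:5]=[CH:4]/[CH:1]=[C:7](/C=O)[CH3:3]>>C[NH:5]/[CH:4]=[CH:1]\[C:7](C=O)=[CH2:3]`

Each of the two reactions drawn here, read from left to right, is a [1,5] sigmatropic shift of hydrogen from a methyl group, cis to the imine carbon and facing the lone pair of nitrogen, to the nitrogen of a 1-azadiene, giving a dienamine.

The single change between the two structures is the group on C7: a nitro group in the nitro member, a formyl group in the formyl member. All other atoms are the same in both. Each reactant carries a methyl group on N5, and a chain runs from N5 through C4 and C1 to C7, which also bears the methyl carbon C3. In both reactions the H3-N5 bond forms and the H3-C3 bond breaks. Along the chain, C4-N5 drops to a single bond, C1-C4 rises to a double bond, C7-C1 drops to a single bond and C3-C7 rises to a double bond. The changed group sits next to C3, the atom that gives up H3, on an atom that neither gains nor loses a neighbour. Each product is a dienamine: N5 holds the former H3 and its methyl group, and C3 is a methylene end on C7, beside the nitro or formyl group.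

Gaps of 1.0 kcal/mol or less are left uncalled; both members' barriers are counted from the reactant at its lowest located minimum; both kinds of energy rest on the geometries computed at B3LYP-D3(BJ)/def2-SVP, and the harmonic frequencies are computed there too; every barrier below is computed at B3LYP-D3(BJ)/def2-SVP in the gas phase; 298.15 K and 1 atm, ideal gas, are the conditions of the free energies.

For the nitro member the barrier in electronic energy is 26.5 kcal/mol, for the formyl member it is 27.5 kcal/mol, a gap of 1.0 kcal/mol: too close to call.

The nitro member comes to a barrier of 24.3 kcal/mol in free energy, the formyl member to one of 25.5 kcal/mol, a gap of 1.2 kcal/mol with the nitro member as the lower.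

Going from electronic energy to free energy, the barrier of the nitro member moves by -2.2 kcal/mol, that of the formyl member by -2.0 kcal/mol: the gap (the formyl member's barrier less the nitro member's) goes from +1.0 kcal/mol to +1.2 kcal/mol and so moves by 0.2 kcal/mol.

Among 97 counted pairs that 87 reactions of the class form, a single barrier moves by a median of 1.8 kcal/mol, the gap of a pair by a median of 0.3 kcal/mol, signs left aside; eight of ten gaps stay within 0.7 kcal/mol; among the 61 pairs with a called gap in electronic energy the order is the same in free energy for 59, the other way round for none and too close to call for 2; this pair is among those counted.

With a further pair of the class in view, the gap in electronic energy carries over to free energy as it is, within 0.7 kcal/mol in eight cases of ten; a single barrier is another matter: its median move, 1.8 kcal/mol, is at least twice the gap's, 0.3 kcal/mol; these numbers are on the change of the kind of energy alone, not on how true the harmonic treatment is.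

This pair's own move of the gap, 0.2 kcal/mol, lies within the 0.7 kcal/mol that covers eight cases of ten; too close to call in electronic energy, the pair's order is called in free energy: the nitro member has the lower barrier.

How often such an estimate holds was counted on some computed cases of the class; for further cases it may hold less often.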